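How close does a forecast from the bare structures come to the calculated step?

Let us take it patiently. The forecaster could see the structures, the bonds that change, the level and the medium. It could see no number from the calculation. The step as drawn is `C=C/[CH:9]=[N+:5](/C)[CH2-:1].C[C:8]#[C:6]CC#N>>C=C[C@H:9]1[N:5](C)[CH2:1][C:8](C)=[C:6]1CC#N`. The step drawn here, read from left to right, is a 1,3-dipolar cycloaddition of an azomethine ylide to an alkyne. Of the two molecules, partner A is `C=C/[CH:9]=[N+:5](\[CH2-:1])C`, which bears C1, N5 and C9, and partner B is `C[C:8]#[C:6]CC#N`, which bears C6 and C8.

Read the drawing slowly. C1 is a methylene end with a formal negative charge, N5 bears the formal positive charge and a methyl group, and C9 carries the vinyl group. In partner B, C8 carries a methyl group and C6 carries the cyanomethyl group. C9-C6 and C1-C8 form, and a five-membered ring closes through N5. C6-C8 is drawn triple on the left of the arrow and double on the right, and C9-N5 drops from double to single.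

The forecaster judged partner A electron-rich and reactive. The forecaster judged partner B essentially unactivated because a methylene insulates its cyano group. The forecaster reasoned that the barrier should sit above that of an electron-poor alkyne. The unsubstituted C1 should be the more nucleophilic end of partner A. C1-C8 was expected to be the shorter of the two new bonds at the transition state. The forecaster reasoned that the vinyl group on C9 and the cyanomethyl group on C6 would keep C9-C6 the longer of the two. The forecaster expected a strongly exothermic step, and it concluded that the transition state should be early.

Now to the calculation, beginning with the saddle point itself. The calculation locates one with a single imaginary frequency of 317i cm-1, and along the path the bonds change in one stage.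

Then the energies. What follows is electronic energy at ωB97M-V/def2-TZVP on geometries from B3LYP-D3(BJ)/def2-SVP in the gas phase, with each barrier counted from the separated molecules, wherever nothing else is named. The first figure to look at is a 7.9 kcal/mol barrier at ωB97M-V/def2-TZVP//B3LYP-D3(BJ)/def2-SVP in the gas phase, in electronic energy, above the complex of the two partners. From the standard starting point, the climb comes out as a -1.0 kcal/mol barrier at ωB97M-V/def2-TZVP//B3LYP-D3(BJ)/def2-SVP in the gas phase, in electronic energy, above the separated molecules. The blind forecast of 14.0 kcal/mol for the barrier in electronic energy above the separated molecules at ωB97M-V/def2-TZVP//B3LYP-D3(BJ)/def2-SVP in the gas phase was 15.0 kcal/mol too high. The minus sign means that the saddle point lies below the separated molecules, which first bind to a complex 8.9 kcal/mol below them. For the whole step, the computed result is a reaction energy of -84.5 kcal/mol at ωB97M-V/def2-TZVP//B3LYP-D3(BJ)/def2-SVP in the gas phase, in electronic energy, between the separate, relaxed molecules of the two sides.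

What goes into the saddle point's energy? Reshaping the partners comes in here: the electronic distortion energy of partner A at B3LYP-D3(BJ)/def2-SVP in the gas phase, 6.4 kcal/mol, is smaller than that of partner B, 9.7 kcal/mol. Next to that stands an electronic interaction energy of -19.7 kcal/mol between the two distorted partners at the transition state at B3LYP-D3(BJ)/def2-SVP in the gas phase.

Now the geometry of the new bonds. The optimised structure has C9-C6 measuring 2.57 Å at the transition state. The forecast of 2.40 Å for C9-C6 was 0.17 Å too short. The second new bond appears as C1-C8 measuring 2.31 Å. The forecast of 2.25 Å for C1-C8 was 0.06 Å too short, which counts as a hit. The finished ring has C9-C6 measuring 1.52 Å at the product end of the path and C1-C8 measuring 1.51 Å.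

Lengths are one measure, and electrons give another. The charges are IAO charges and the bond orders are of Wiberg's kind, in the IAO basis, at B3LYP-D3(BJ)/def2-SVP. On the frontier orbitals, the gap from the HOMO of partner A to the LUMO of partner B at B3LYP-D3(BJ)/def2-SVP, 4.6 eV, is smaller than the gap from the HOMO of partner B to the LUMO of partner A at B3LYP-D3(BJ)/def2-SVP, 6.6 eV. Charge moves across as well: partner A has given up 0.14 e of charge at the transition state, and partner B has taken up 0.14 e of charge at the transition state.

How far along is the structure, then? The saddle point has C9-C6 with a bond order of 0.17 at the transition state and C1-C8 with a bond order of 0.27. Among the bonds already present stand C9-N5 with a bond order of 1.28, C6-C8 with a bond order of 2.52 and N5-C1 with a bond order of 1.33. C9-C6 has made 17% of its change in bond order, and C1-C8 has made 26% of its change in bond order. The two forming bonds have made 22% of their change in bond order on average. The blind forecast that the transition state would be early holds: the transition state is early.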